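`[CH:8]#[N+:7][O-:2].COC(=O)[C:9]#[C:6]c1ccccc1`

Two new bonds have to be made here: C8-C9 forms between the carbon of `[CH:8]#[N+:7][O-:2]` and the alkyne carbon that carries the ester group, and O2-C6 forms between the oxygen and the alkyne carbon that carries the phenyl ring. Nothing is cleaved outright. The alkyne is `COC(=O)[C:9]#[C:6]c1ccccc1`, and the product `COC(=O)[c:9]1[cH:8][n:7][o:2][c:6]1-c1ccccc1` holds a five-membered ring built from C8, N7, O2, C6 and C9. At the transition state the reacting atoms form a ring of five atoms.

How high is the barrier of this step? And what does that word stand for, once the kind of energy, the method and the surroundings are allowed to vary?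

A convention comes before any number: what follows is electronic energy at ωB97M-V/def2-TZVP on geometries from B3LYP-D3(BJ)/def2-SVP in the gas phase wherever nothing else is named, with each barrier counted from the separated molecules. For the saddle point the calculation gives a barrier in electronic energy above the separated molecules at ωB97M-V/def2-TZVP//B3LYP-D3(BJ)/def2-SVP in the gas phase that comes to 12.7 kcal/mol.

Now the kind of energy is varied. With the vibrational ground level included, the same saddle point shows a barrier in electronic energy with zero-point energy above the separated molecules at ωB97M-V/def2-TZVP//B3LYP-D3(BJ)/def2-SVP in the gas phase that comes to 13.7 kcal/mol. The enthalpy of activation is the heat content of the transition state minus that of the starting molecules, thermal terms included. Computed that way, the step has a barrier in enthalpy above the separated molecules at ωB97M-V/def2-TZVP//B3LYP-D3(BJ)/def2-SVP in the gas phase that comes to 12.9 kcal/mol. Next comes a barrier in free energy (harmonic, 1 atm) above the separated molecules at ωB97M-V/def2-TZVP//B3LYP-D3(BJ)/def2-SVP in the gas phase that comes to 24.4 kcal/mol. With the soft vibrations handled in the other way, one finds a barrier in free energy (low modes after Grimme, 1 atm) above the separated molecules at ωB97M-V/def2-TZVP//B3LYP-D3(BJ)/def2-SVP in the gas phase that comes to 25.0 kcal/mol. Changing the standard state leaves a barrier in free energy (harmonic, 1 M) above the separated molecules at ωB97M-V/def2-TZVP//B3LYP-D3(BJ)/def2-SVP in the gas phase that comes to 22.6 kcal/mol, and with both changes in place there is a barrier in free energy (low modes after Grimme, 1 M) above the separated molecules at ωB97M-V/def2-TZVP//B3LYP-D3(BJ)/def2-SVP in the gas phase that comes to 23.1 kcal/mol.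

What do other methods say on the very same structures? Side by side, on the geometries optimised at B3LYP-D3(BJ)/def2-SVP, the saddle point's and those of the minima on both sides, the barrier in electronic energy above the separated molecules in the gas phase comes to 8.0 kcal/mol at B3LYP-D3(BJ)/def2-SVP, 6.5 kcal/mol at B3LYP-D3(BJ)/6-31G(d), 8.1 kcal/mol at PBE0-D3(BJ)/def2-SVP, 11.9 kcal/mol at ωB97X-D/def2-SVP and 12.7 kcal/mol at ωB97M-V/def2-TZVP. Taken against the method of the geometries, set against B3LYP-D3(BJ)/def2-SVP, B3LYP-D3(BJ)/6-31G(d)//B3LYP-D3(BJ)/def2-SVP lowers the barrier, counted from the separated molecules, by 1.4 kcal/mol, both in electronic energy in the gas phase. Likewise, set against B3LYP-D3(BJ)/def2-SVP, PBE0-D3(BJ)/def2-SVP//B3LYP-D3(BJ)/def2-SVP moves the barrier, counted from the separated molecules, by 0.1 kcal/mol, which counts as about the same, both in electronic energy in the gas phase. For the third one, set against B3LYP-D3(BJ)/def2-SVP, ωB97X-D/def2-SVP//B3LYP-D3(BJ)/def2-SVP raises the barrier, counted from the separated molecules, by 3.9 kcal/mol, both in electronic energy in the gas phase.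

Which way does a surrounding solvent model move the number? For toluene, going from the gas phase to a conductor-like polarizable continuum model of toluene at B3LYP-D3(BJ)/def2-SVP, in electronic energy, raises the barrier, counted from the separated molecules, by 2.2 kcal/mol. With the other treatment of toluene, going from the gas phase to the SMD (solvation model based on density) continuum model of toluene at B3LYP-D3(BJ)/def2-SVP, in electronic energy, raises the barrier, counted from the separated molecules, by 2.9 kcal/mol. For acetonitrile, going from the gas phase to a conductor-like polarizable continuum model of acetonitrile at B3LYP-D3(BJ)/def2-SVP, in electronic energy, raises the barrier, counted from the separated molecules, by 4.2 kcal/mol. Finally, going from the gas phase to the SMD (solvation model based on density) continuum model of acetonitrile at B3LYP-D3(BJ)/def2-SVP, in electronic energy, raises the barrier, counted from the separated molecules, by 4.1 kcal/mol.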